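Reading the groups off `COC(=O)[N-:4]/[N+:1](C)=[N:5]/C.C1CC1[C:2]#[CH:6]>>COC(=O)[N:4]1[N:1](C)[N:5](C)[CH:6]=[C:2]1C1CC1`: the chain of three nitrogens carries a methoxycarbonyl group on N4, a methyl on N1 and a methyl on N5, and the alkyne carries a cyclopropyl group on C2 and a hydrogen on C6. The step drawn here, read from left to right, is a 1,3-dipolar cycloaddition of an azimine to an alkyne.

The azimine `C/[N:5]=[N+:1](\C)[N-:4]C(=O)OC` is an open chain with N1 in the middle and N4 and N5 as its ends. As drawn, N4 holds the formal minus charge and is singly bonded to N1, which holds the formal plus charge and is doubly bonded to N5. N4 is also bonded to the carbonyl carbon of the ester group. The alkyne `[CH:6]#[C:2]C1CC1` is terminal: C6 is the end carbon, and C2 is joined to one carbon of a three-membered ring.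

The two ends of the nitrogen chain meet the two alkyne carbons. N5, the end with the methyl, bonds to C6, the carbon with the hydrogen: N5-C6 forms. N4, the end with the ester group, bonds to C2, the carbon with the cyclopropyl group: N4-C2 forms. N5-N1 drops to a single bond, and C6-C2, triple in the alkyne, stands as a double bond in the product. At the saddle point the reacting atoms form a ring of five atoms.

The product `COC(=O)[N:4]1[C:2](C2CC2)=[CH:6][N:5](C)[N:1]1C` has a new five-membered ring of three nitrogens and two carbons, drawn without formal charges. Each ring atom keeps its substituent, and the one remaining multiple bond of the ring joins C2 and C6.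

Gas phase, electronic energies, barriers from the separated molecules; the geometries come from B3LYP-D3(BJ)/def2-SVP. This step's barrier reads 12.5 kcal/mol at M06-2X/def2-TZVP and 11.9 kcal/mol at ωB97M-V/def2-TZVP, a move by -0.6 kcal/mol. Among the 255 steps of its class computed alike the median move is -0.9 kcal/mol; between -1.7 kcal/mol and -0.2 kcal/mol lie eight of ten: this step lies inside that span. In eight of ten or more of these steps the class's median, added to the barrier at M06-2X/def2-TZVP, gave the barrier at ωB97M-V/def2-TZVP to within 0.8 kcal/mol: on a next step of the class computed alike allow for that much. This step's own sum, 11.6 kcal/mol, misses its barrier at ωB97M-V/def2-TZVP by 0.3 kcal/mol: within the allowance.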